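`CN(C)[c:1]1cc[c:11]([O:9][CH2:4][CH:2]=[CH2:6])[cH:3][cH:10]1`

Let us start with the bonds. C3-C6 forms and O9-C4 breaks, and that is the whole list of bonds made and broken as drawn. Here is the step with its labels: `CN(C)[c:1]1cc[c:11]([O:9][CH2:4][CH:2]=[CH2:6])[cH:3][cH:10]1>>CN(C)[C:1]1=[CH:10][C@@H:3]([CH2:6][CH:2]=[CH2:4])[C:11](=[O:9])C=C1`.

What do you read off the reactant `[CH2:6]=[CH:2][CH2:4][O:9][c:11]1cc[c:1](N(C)C)[cH:10][cH:3]1`? An allyl chain, C4, C2 and C6, hangs on the ether oxygen O9, and O9 sits on ring carbon C11. Next to C11 in the ring stands C3, which carries a hydrogen. The dimethylamino group is on C1, across the ring from C11. In the product `[CH2:4]=[CH:2][CH2:6][C@@H:3]1[CH:10]=[C:1](N(C)C)C=C[C:11]1=[O:9]` the allyl chain is attached to C3 through C6. C11-O9 rises to a double bond. C4-C2 rises to a double bond, while C2-C6 drops to a single bond. You see that the chain has turned end for end.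

Which atoms take part at the saddle point? Six of the eight labelled atoms form a ring there, in a boat shape, and a bond that changes lies outside that ring. The saddle point and the minima on both sides were optimised at B3LYP-D3(BJ)/def2-SVP in the gas phase; each other level is a single point on those structures.

Now the open questions. How high is the barrier at the geometry's own level? What do the other levels give for this one saddle point? And how large is each shift?

Before any energy, the convention: unless something else is named, an energy here is an electronic energy at B3LYP-D3(BJ)/def2-SVP in the gas phase, and a barrier is counted from the reactant at its lowest located minimum.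

For the barrier at the geometry's own level the calculation finds a 36.4 kcal/mol barrier in electronic energy above the reactant at its lowest located minimum at B3LYP-D3(BJ)/def2-SVP in the gas phase. With the second basis set you get a 34.0 kcal/mol barrier in electronic energy above the reactant at its lowest located minimum at B3LYP-D3(BJ)/def2-TZVP//B3LYP-D3(BJ)/def2-SVP in the gas phase. The third level yields a 40.7 kcal/mol barrier in electronic energy above the reactant at its lowest located minimum at PBE0-D3(BJ)/def2-SVP//B3LYP-D3(BJ)/def2-SVP in the gas phase.

What about the reaction energy? Taking the levels in the same order, you have a 9.2 kcal/mol reaction energy in electronic energy between the separate, relaxed molecules of the two sides at B3LYP-D3(BJ)/def2-SVP in the gas phase. Next comes a 7.4 kcal/mol reaction energy in electronic energy between the separate, relaxed molecules of the two sides at B3LYP-D3(BJ)/def2-TZVP//B3LYP-D3(BJ)/def2-SVP in the gas phase. Then there is an 8.9 kcal/mol reaction energy in electronic energy between the separate, relaxed molecules of the two sides at PBE0-D3(BJ)/def2-SVP//B3LYP-D3(BJ)/def2-SVP in the gas phase.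

That leaves the shifts of the barrier. As computed, going from B3LYP-D3(BJ)/def2-SVP to B3LYP-D3(BJ)/def2-TZVP//B3LYP-D3(BJ)/def2-SVP, in electronic energy in the gas phase, lowers the barrier, counted from the reactant at its lowest located minimum, by 2.5 kcal/mol. For the remaining level, going from B3LYP-D3(BJ)/def2-SVP to PBE0-D3(BJ)/def2-SVP//B3LYP-D3(BJ)/def2-SVP, in electronic energy in the gas phase, raises the barrier, counted from the reactant at its lowest located minimum, by 4.3 kcal/mol. Outside that comparison, ωB97M-V/def2-TZVP, which benchmarks usually find more accurate, gives this step a barrier of 44.7 kcal/mol on the same geometries.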